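A phenoxy group stands on a small oxygen ring in this step, drawn from left to right as `c1ccc(O[C@H:3]2[CH:1]=[CH:9][O:7]2)cc1>>c1ccc(O/[CH:3]=[CH:1]/[CH:9]=[O:7])cc1`. As drawn, from left to right, this step is a four-electron ring opening of a 2H-oxete.

Start with the ring in the reactant. It has four atoms: C3 is bonded to C1, C1 to C9, C9 to O7, and O7 to C3. C3 is the one saturated carbon of the ring. It carries one hydrogen and the phenoxy group, so two oxygens stand on this carbon: the ring oxygen O7 and the oxygen of the phenoxy group. C3 is also the stereocentre of the reactant. C1 and C9 share the double bond of the ring, and each carries one hydrogen and no other group. C9 is bonded to O7 as well, so the ring oxygen links the saturated carbon to one end of the double bond. The phenyl ring stands one oxygen away from C3. None of its atoms carries a label, and the phenoxy oxygen stays bonded to C3 on both sides of the arrow.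

Now the bond changes. O7-C3 breaks, and that opens the ring. O7-C9 rises to a double bond. C1-C3 rises to a double bond. C9-C1 drops to a single bond. The three hydrogens stay on their carbons, and reactant and product are isomers. The product, `[O:7]=[CH:9]/[CH:1]=[CH:3]/Oc1ccccc1`, is an open chain with an aldehyde at C9 and the phenoxy group on a trans double bond at C3, which is no longer a stereocentre.

Electronic energies in the gas phase, barriers from the reactant at its lowest located minimum; both levels on geometries from B3LYP-D3(BJ)/def2-SVP. This step's barrier reads 16.9 kcal/mol at M06-2X/def2-TZVP and 14.5 kcal/mol at ωB97M-V/def2-TZVP, a move by -2.4 kcal/mol. Over 206 steps of the class, computed alike, that change has a median of -2.7 kcal/mol; its middle eight tenths run from -3.1 kcal/mol to -2.3 kcal/mol: this step lies inside that span. In eight of ten or more of these steps the class's median, added to the barrier at M06-2X/def2-TZVP, gave the barrier at ωB97M-V/def2-TZVP to within 0.4 kcal/mol: on a next step of the class computed alike allow for that much. For this step too the sum came within the allowance: 14.2 kcal/mol, 0.3 kcal/mol from its barrier at ωB97M-V/def2-TZVP.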